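Facing `[N-:9]=[N+:4]=[O:3].C[C:1](Oc1ccccc1)=[CH2:6]>>C[C@:1]1(Oc2ccccc2)[N:9]=[N:4][O:3][CH2:6]1`, the forecaster thought that the nitrogen-nitrogen-oxygen chain would react only reluctantly.

The step drawn here, read from left to right, is a 1,3-dipolar cycloaddition of nitrous oxide to an alkene.

Let us read the drawing slowly, left to right, before anyone reaches for a number. Partner A is `[N-:9]=[N+:4]=[O:3]`, which bears O3, N4 and N9, and partner B is `[CH2:6]=[C:1](C)Oc1ccccc1`, which bears C1 and C6. Look at what is attached to what. C1 carries a methyl group and the phenoxy group, and C6 is the bare methylene end of the double bond. On the other side, O3 and N9 are the two ends of the three-atom chain, with N4 in the middle. Two bonds form, O3-C6 and N9-C1, and the product is a ring of five atoms: C1, N9, N4, O3 and C6.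

What would somebody with only these structures on the board say? The forecaster reasoned that the linear chain would have to bend strongly on its way to the ring. It thought that the frontier orbitals of such a chain would be poorly matched to an alkene. The forecaster argued that the phenoxy oxygen should help the reaction along, but that the reluctance of the chain should keep the barrier up. The forecaster judged the barrier above the complex by weighing those two pulls.

For the geometry, the forecaster reasoned that the phenoxy oxygen would polarise the double bond. It expected C6 to be the electron-rich end and to start bonding to O3, which it took, probably mistakenly, for the electrophilic end of the chain; in nitrous oxide that end is normally the terminal nitrogen, N9. It expected positive charge to build on C1, with the pairing of C1 and N9 delayed. The forecaster thought that the two groups on C1 would stretch N9-C1 further. The forecaster concluded that O3-C6 would be comparatively short and that N9-C1 would be markedly longer. The forecaster judged that the bending and the one advanced bond would make the saddle point look central overall.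

Now we go to the calculation, and we start at the saddle point itself. The optimised structure has a single imaginary frequency of 476i cm-1. At the oxygen end of the new ring we read O3-C6 measuring 2.02 Å at the transition state. The forecast of 2.00 Å for O3-C6 is 0.02 Å shorter than the calculated value and counts as a hit. Then the nitrogen end, where the structure has N9-C1 measuring 2.06 Å. The forecast of 2.45 Å for N9-C1 is 0.39 Å longer than the calculated value. For a sense of scale, the ring at the other end of the path carries O3-C6 measuring 1.43 Å at the product end of the path and N9-C1 measuring 1.49 Å.

How does the whole change run along the path? Along the path the bonds change in one stage. To say how far each bond has come we need one convention: charges are IAO charges and bond orders are Wiberg bond orders in the IAO basis, at B3LYP-D3(BJ)/def2-SVP. The bond order of O3-C6 at the transition state, 0.38, and that of N9-C1, 0.39, are about the same. The bonds of the starting molecules are on the board as well, and the saddle point has a C6-C1 bond order of 1.40 at the transition state, an O3-N4 bond order of 1.37 and an N9-N4 bond order of 2.07. In terms of change along the path, O3-C6 stands at 41% of its change in bond order, and N9-C1 stands at 42% of its change in bond order. The same pair gives a synchronicity of 0.98 at the transition state. Now the motion across the saddle: of the stretching of the two forming bonds in the imaginary mode, O3-C6 makes up 54%, and of the stretching of the two forming bonds in the imaginary mode, N9-C1 makes up 46%. The blind forecast that the transition state would be central holds: the saddle point is central.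

Next we follow the electrons between the two molecules. Partner B has given up 0.21 e of charge at the transition state, and partner A has taken up 0.21 e of charge at the transition state. On C6 we read a charge of -0.41 e on C6 at the reactant end of the path and a charge of -0.26 e on C6 at the transition state. Its neighbour C1 has a charge of 0.22 e on C1 at the reactant end of the path and a charge of 0.23 e on C1 at the transition state.

We turn to energies, and the convention comes here: unless the sentence names something else, read every energy as electronic energy at ωB97M-V/def2-TZVP on geometries from B3LYP-D3(BJ)/def2-SVP in the gas phase and every barrier as measured from the complex of the two partners. On the orbital side, the gap from the HOMO of partner B to the LUMO of partner A at B3LYP-D3(BJ)/def2-SVP, 5.8 eV, is smaller than the gap from the HOMO of partner A to the LUMO of partner B at B3LYP-D3(BJ)/def2-SVP, 9.0 eV. Now we split the cost of reaching the saddle point between the two molecules and what they get back from each other. The 38.5 kcal/mol of electronic energy to distort partner A, the 11.7 kcal/mol of electronic energy to distort partner B and the electronic interaction energy of -22.3 kcal/mol between them add up to the barrier of 27.9 kcal/mol in electronic energy above the separated molecules at B3LYP-D3(BJ)/def2-SVP in the gas phase. The other starting point gives a 32.1 kcal/mol barrier at B3LYP-D3(BJ)/def2-SVP in the gas phase, in electronic energy, above the complex of the two partners. One caution: in a basis of this size each partner borrows the other's basis functions once the two are close, which lowers the complex and the transition state by a few kcal/mol against the separated molecules (basis-set superposition). Two continuum treatments of one medium come next. The barrier, counted from the separated molecules, moves by 0.0 kcal/mol on the way from the gas phase into a conductor-like polarizable continuum model of acetonitrile, at B3LYP-D3(BJ)/def2-SVP, in electronic energy: the two values count as about the same. The barrier, counted from the separated molecules, falls by 1.8 kcal/mol on the way from the gas phase into the SMD (solvation model based on density) continuum model of acetonitrile, at B3LYP-D3(BJ)/def2-SVP, in electronic energy. The path as a whole comes out with a reaction energy of -6.6 kcal/mol at ωB97M-V/def2-TZVP//B3LYP-D3(BJ)/def2-SVP in the gas phase, in electronic energy, between the minima at the two ends of the path. Last comes the climb itself, with a 36.7 kcal/mol barrier at ωB97M-V/def2-TZVP//B3LYP-D3(BJ)/def2-SVP in the gas phase, in electronic energy, above the complex of the two partners. The blind forecast of 27.0 kcal/mol for the barrier in electronic energy above the complex of the two partners at ωB97M-V/def2-TZVP//B3LYP-D3(BJ)/def2-SVP in the gas phase lies 9.7 kcal/mol under the calculated value.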